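The bonds to be made and broken in this step can be read from its labelled reaction, `Clc1ccccc1[C@@H:4]1[CH:1]=[CH:2][S:9]1>>Clc1ccccc1/[CH:4]=[CH:1]/[CH:2]=[S:9]`. The step drawn here, read from left to right, is a four-electron ring opening of a 2H-thiete. S9-C4 breaks, and it is the one connection of the reactant that is gone in the product. Every pair of atoms bonded in the product is already bonded in the reactant, so what is new on the product side lies in the bond orders as drawn. S9-C2 rises to a double bond, C1-C4 rises to a double bond, and C2-C1 drops to a single bond. The reactant is a four-membered ring of one sulfur and three carbon atoms, with its one ring double bond between C1 and C2. The product is an open chain with S9 at one end and the aryl group at the other. C2 carries one hydrogen, so S9 ends up in a thioaldehyde group, conjugated with the new alkene C1-C4. C4 is the one stereocentre of the reactant, bearing a hydrogen and an ortho-chlorophenyl group, whose chlorine stands on the ring position next to the point of attachment. In the product C4 is an alkene carbon, and the stereocentre is replaced by a double bond drawn with the aryl group and C2 trans across it. In this class one molecule becomes another; for both reaction energies the reactant side's energy is taken off the product side's: a difference between the reactant and the product, each at its lowest located minimum; geometries, harmonic frequencies and energies are all computed at B3LYP-D3(BJ)/def2-SVP in the gas phase; 298.15 K, every species an ideal gas at 1 atm; the entropy term means minus the temperature times the entropy of the product side less that of the reactant side, so lost entropy shows as a plus. This step's reaction energy: -13.7 kcal/mol in electronic energy, -14.2 kcal/mol in free energy; the correction is -0.5 kcal/mol. The entropy term alone comes to -1.0 kcal/mol: as many molecules leave as entered, and what changes is mostly vibration; the rest of the correction, +0.5 kcal/mol, is zero-point energy and thermal enthalpy. Taking every class together, over 17,607 computed steps in which one molecule becomes another, none larger than 26 non-hydrogen atoms, the correction has a median of +0.1 kcal/mol, and four in five lie between -1.6 kcal/mol and +3.1 kcal/mol; a step of an unknown class can go by the rule by the count of molecules: its electronic reaction energy alone, with a margin of 3.0 kcal/mol. For the 106 steps counted in this class alone the correction has a median of -1.0 kcal/mol and spans -1.6 kcal/mol to -0.2 kcal/mol in four cases of five; this step lies inside that range. On a further step of the class the estimate of the reaction energy in free energy is its electronic reaction energy less 1.0 kcal/mol, with a margin of 0.8 kcal/mol, that range's farthest reach from its median, which covers at least four in five of the counted steps; a margin here is on the correction alone, not on the reaction energy's own accuracy; a class whose margin is over half of its median (0.8 kcal/mol on 1.0 kcal/mol) settles the correction's sign in four cases of five and leaves its size between -1.6 kcal/mol and -0.2 kcal/mol: the sign carries over, the amount does not. Here the rule by the count of molecules leaves -13.7 kcal/mol as it stands, and the calculation gives -14.2 kcal/mol: a gap of 0.5 kcal/mol, inside that rule's margin of 3.0 kcal/mol. With the class's median instead, -13.7 kcal/mol less 1.0 kcal/mol makes -14.7 kcal/mol, 0.5 kcal/mol away from the computed -14.2 kcal/mol, inside the class's margin of 0.8 kcal/mol; the two estimates are equally close. On the same geometries the more reliable ωB97M-V/def2-TZVP gives this step an electronic reaction energy of -5.8 kcal/mol.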